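`C[C:3](C)=[N+:6]=[N-:1].COC[CH:7]=[C:2](C)C>>COC[C@H:7]1[N:1]=[N:6][C:3](C)(C)[C:2]1(C)C`

`C[C:3](C)=[N+:6]=[N-:1].CCO[CH:7]=[C:2](C)C>>CCO[C@@H:7]1[N:1]=[N:6][C:3](C)(C)[C:2]1(C)C`

As drawn, from left to right, either reaction is a 1,3-dipolar cycloaddition of a diazo compound to an alkene.

The single change between the two structures is the group on C7: the methoxymethyl member carries a methoxymethyl group there, the ethoxy member an ethoxy group. C7 is an alkene carbon that gains a bond in the reaction, so the varied group sits directly on a reacting atom. In the methoxymethyl member a methylene carbon is bonded to C7 and the oxygen stands one atom further off; in the ethoxy member the oxygen is bonded to C7 itself. Everything else is common to both reactions. One partner is the diazo compound whose carbon C3 bears two methyl groups, with a positive formal charge on the central nitrogen N6 and a negative one on the terminal nitrogen N1. The other partner is an alkene with a C2-C7 double bond; C2 bears two methyl groups, and C7 bears one hydrogen beside the varied group. Two bonds form: C3-C2 and N1-C7. C2-C7 drops to a single bond, and C3-N6 drops to a single bond. Each product is an uncharged ring of five atoms, C7, N1, N6, C3 and C2, with a double bond between N1 and N6, two methyl groups on each of C3 and C2, and C7 as a stereocentre.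

No lower barrier is named where the two lie within 1.0 kcal/mol; both kinds of energy rest on the geometries computed at B3LYP-D3(BJ)/def2-SVP, and the harmonic frequencies are computed there too; the zero of both barriers is the separated molecules; the numbers compared are barriers at B3LYP-D3(BJ)/def2-SVP in the gas phase; the free energies are for 298.15 K, each molecule taken as an ideal gas at 1 atm; from two separated molecules a barrier in free energy also counts the free motion that is lost when the two move as one at the saddle point, which the electronic energy leaves out. The methoxymethyl member's barrier stands at 10.7 kcal/mol and the ethoxy member's at 14.3 kcal/mol in electronic energy: the two lie 3.6 kcal/mol apart, and the methoxymethyl member has the lower barrier. In free energy one finds a barrier of 27.0 kcal/mol for the methoxymethyl member and of 29.6 kcal/mol for the ethoxy member, a gap of 2.6 kcal/mol with the methoxymethyl member as the lower. From electronic energy to free energy the methoxymethyl member's barrier moves by +16.3 kcal/mol and the ethoxy member's by +15.3 kcal/mol; the ethoxy member's barrier less the methoxymethyl member's makes a gap of +3.6 kcal/mol before the change and of +2.6 kcal/mol after, a move of 1.0 kcal/mol. Over 144 counted pairs, made of 164 reactions of this class, a gap moves by 0.6 kcal/mol in the median where a barrier moves by 13.8 kcal/mol (sizes alone), and by 0.9 kcal/mol or less in eight pairs of ten; 120 of the pairs have a gap that is called in electronic energy: in free energy the order is kept in 116 of these, turned round in none and too close to call in 4; this pair is among those counted. With a further pair of the class in view, the estimate of the gap in free energy is the gap in electronic energy, to within 0.9 kcal/mol in eight cases of ten; a single barrier is another matter: its median move, 13.8 kcal/mol, is at least twice the gap's, 0.6 kcal/mol; these numbers leave aside how near the harmonic treatment comes to the truth. The gap of this pair moves by 1.0 kcal/mol, which lies beyond the 0.9 kcal/mol that covers eight cases of ten; the pair's order holds: the methoxymethyl member has the lower barrier in electronic energy and in free energy.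

How often such an estimate holds was counted on some computed cases of the class; for further cases it may hold less often.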